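In `CC(=O)Oc1cccc([C:6]#[N+:4][S-:3])c1.N#C[C:8]#[C:2]C#N>>CC(=O)Oc1cccc(-[c:6]2[n:4][s:3][c:2](C#N)[c:8]2C#N)c1`, two bonds have to be made, C6-C8 and S3-C2, and two bonds already present change their form, C6-N4 and C8-C2. Every atom of both reactants reappears in the product.

As drawn, from left to right, this step is a 1,3-dipolar cycloaddition of a nitrile sulfide to an alkyne.

What is the nitrile sulfide here? It is `CC(=O)Oc1cccc([C:6]#[N+:4][S-:3])c1`, a benzene ring with two substituents in a meta relation. One is an acetoxy group, bound to the ring through its ester oxygen. The other is the chain of C6, N4 and S3. C6 is the carbon attached to the ring, and it is triple-bonded to N4. N4 bears a formal positive charge and is bonded to S3, which bears a formal negative charge. The two ends of this chain, C6 and S3, are the atoms that take up new bonds.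

What is the alkyne? It is `N#C[C:8]#[C:2]C#N`, a molecule with one carbon-carbon triple bond, C8-C2, between two cyano groups. The molecule reads the same from either end, so C8 and C2 are alike as drawn.

Which groups stand at the reacting atoms? C6 carries the benzene ring, and the acetoxy group sits at the meta position of that ring. S3 is the terminal atom of its chain, bonded only to N4. C8 and C2 each carry one cyano group, so both alkyne carbons are substituted in the same way. N4, between C6 and S3, carries no group of its own.

What do these atoms become? C6 meets C8 and S3 meets C2, so a ring closes. The product is `CC(=O)Oc1cccc(-[c:6]2[n:4][s:3][c:2](C#N)[c:8]2C#N)c1`. Its new ring has five members: C6, N4, S3, C2 and C8, that is, three carbons, one nitrogen and one sulfur. N4 and S3 remain neighbours in it. In the reactants, C6-N4 and C8-C2 are drawn as triple bonds. In the product, both are bonds of the new ring. The substituted benzene ring stays on C6, and the two cyano groups stay on C8 and C2. The acetoxy group passes through the step unchanged.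

How far a bond has come means the share that it has made of its change in Wiberg bond order between the path's two ends; energies are electronic, at B3LYP-D3(BJ)/def2-SVP, in the gas phase, counted from the complex of the two partners. 9.2 kcal/mol up to the saddle point, -68.8 kcal/mol from end to end of the path. At the saddle point C6-C8 measures 2.44 Å (bond order 0.18) and S3-C2 measures 2.48 Å (bond order 0.31).

There the two forming bonds have come 20% of their way on the mean; in its class, 205 steps computed alike, the median is 18% and eight of ten lie between 16% and 20%: this step lies at the upper edge of that span, within a point of its end. Halved at the median of their reaction energies, -75.4 kcal/mol, these steps show a median of 17% at the saddle points of the more downhill half and of 19% in the other half: in this class the bonds have come less far at the saddle points of the more downhill steps; this step is of the less downhill half. Three classes computed alike, in the order of their median reaction energies, each with that median and with the median of how far the bonds have come at its saddle points: this step's class, 205 steps: -75.4 kcal/mol, 18%; a [3,3]-sigmatropic rearrangement of an allylic cyanate or thiocyanate to an isocyanate or isothiocyanate, 162 steps: -29.8 kcal/mol, 38%; a Chugaev elimination, 42 steps: +2.6 kcal/mol, 45%. Within 2 points of the median of this step's class: there lie eight of ten or more of its steps, and so much a next step of the class has to allow for; less far the more downhill that next step is. This step's reaction energy is better taken from ωB97M-V/def2-TZVP, which on the same geometries gives -84.0 kcal/mol. At ωB97M-V/def2-TZVP the median reaction energy for this step's class would be about -83 kcal/mol in place of -75.4 kcal/mol.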